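Let us start at the board, with nothing but the drawings in front of you. Here is the first ring of the series, with its atoms labelled: `O=c1o[cH:5][c:6](C(F)(F)F)[cH:4][cH:2]1`. Count round it and you reach six atoms, one of them an oxygen, and a carbonyl carbon stands beside that oxygen. Its partner is `c1csc([C:9]#[CH:1])c1`, a terminal alkyne. C9 carries a thienyl group and C1 carries a hydrogen.

What sits on the ring carbons? C5 carries a hydrogen and is bonded to the ring oxygen and to C6. C2 also carries a hydrogen, and it is bonded to the carbonyl carbon and to C4. C6 carries the trifluoromethyl group in this member. C4 carries a hydrogen and separates C6 from C2. You can now place the group exactly: it is one bond away from C5, and C4 stands between it and C2.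

What happens to these atoms? Here is the reaction as drawn: `O=c1o[cH:5][c:6](C(F)(F)F)[cH:4][cH:2]1.c1csc([C:9]#[CH:1])c1>>O=C1O[C@H:5]2[C:6](C(F)(F)F)=[CH:4][C@@H:2]1[C:9](c1cccs1)=[CH:1]2`. Two bonds form, C2-C9 and C5-C1, and no bond breaks. Read the product with care. C4-C6 rises to a double bond. C2-C4 drops to a single bond, and C6-C5 drops to a single bond. C9-C1, a triple bond in the alkyne, drops to a double bond. All four members of the series make this same change.

Where do the members differ? At C6 alone. The methyl member starts from `C[c:6]1[cH:4][cH:2]c(=O)o[cH:5]1`, the fluoro member from `O=c1[cH:2][cH:4][c:6](F)[cH:5]o1` and the methoxy member from `CO[c:6]1[cH:4][cH:2]c(=O)o[cH:5]1`, each with the same alkyne. Sort them by the atom bonded to C6. In the trifluoromethyl and methyl members that atom is a carbon. In the methoxy member it is an oxygen, and in the fluoro member it is a fluorine. The reacting atoms themselves keep their hydrogens and their thienyl group in every member.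

That leaves you with some open questions. How high is the barrier in each member? Which other quantity changes from one member to the next? And at the transition state, which of the two new bonds has come further, and where does the charge sit?

Begin with the energies. For everything that now comes, barriers are counted from the separated molecules; unless something else is named they are given in electronic energy, in the gas phase, at ωB97M-V/def2-TZVP//B3LYP-D3(BJ)/def2-SVP. How high is the climb, then? In rising order of the barrier in electronic energy above the separated molecules at ωB97M-V/def2-TZVP//B3LYP-D3(BJ)/def2-SVP in the gas phase: the methoxy member, 24.0 kcal/mol, and the trifluoromethyl member, 24.6 kcal/mol, and the methyl member, 24.9 kcal/mol, and the fluoro member, 25.0 kcal/mol, about the same. Across the series, the calculation finds a range of 1.0 kcal/mol between the lowest and the highest value of the barrier in electronic energy above the separated molecules at ωB97M-V/def2-TZVP//B3LYP-D3(BJ)/def2-SVP in the gas phase in the series.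

Now take one other quantity at a time, and begin with the energy between the two ends of the step. Where do the four products land? In rising order of the reaction energy in electronic energy between the separate, relaxed molecules of the two sides at ωB97M-V/def2-TZVP//B3LYP-D3(BJ)/def2-SVP in the gas phase: the methoxy member, -46.1 kcal/mol; the fluoro member, -43.3 kcal/mol; the methyl member, -41.7 kcal/mol; the trifluoromethyl member, -40.6 kcal/mol.

Next, a piece of geometry. How wide is the gap between C2 and C9 at the transition state? In rising order of the length of C2-C9 at the transition state: the methyl member, 2.93 Å; the methoxy member, 3.09 Å; the fluoro member, 3.16 Å; the trifluoromethyl member, 3.25 Å.

To talk about the progress of the bonds, you need one definition: the charges are IAO charges and the bond orders are of Wiberg's kind, in the IAO basis, at B3LYP-D3(BJ)/def2-SVP. Where on the path does the saddle point fall? The transition state is early in all four members.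

Which of the two new bonds has come further? Go through the members in turn. C5-C1 is further along than C2-C9 at the transition state of the trifluoromethyl member, and at the transition state of the methyl member, C5-C1 is further along than C2-C9. Now the two members with fluorine or oxygen on C6: C5-C1 is further along than C2-C9 at the transition state of the fluoro member, and at the transition state of the methoxy member, C2-C9 is less advanced than C5-C1.

How much of the bond making has happened by that point? For the two members with carbon on C6, the two forming bonds have made 32% of their change in bond order on average at the transition state of the trifluoromethyl member, and the two forming bonds have made 32% of their change in bond order on average at the transition state of the methyl member. With fluorine or oxygen on C6, the two forming bonds have made 32% of their change in bond order on average at the transition state of the fluoro member, and the two forming bonds have made 30% of their change in bond order on average at the transition state of the methoxy member.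

How evenly do the two bonds change? With carbon on C6 you find a synchronicity of 0.30 at the transition state of the trifluoromethyl member and a synchronicity of 0.41 at the transition state of the methyl member. With fluorine or oxygen on C6 you find a synchronicity of 0.35 at the transition state of the fluoro member and a synchronicity of 0.37 at the transition state of the methoxy member.

Last, the charges, and here the members are the contrast. What does C5, the neighbour of the group, carry? The optimised structures have 0.13 e on C5 at the transition state of the trifluoromethyl member and 0.11 e on C5 at the transition state of the methyl member. The other pair have 0.08 e on C5 at the transition state of the fluoro member and 0.09 e on C5 at the transition state of the methoxy member.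

And what of C9, the alkyne carbon that bears the thienyl group? Here you read 0.03 e on C9 at the transition state of the trifluoromethyl member and 0.01 e on C9 at the transition state of the methyl member. For the other pair you read 0.01 e on C9 at the transition state of the fluoro member and -0.01 e on C9 at the transition state of the methoxy member.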